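`O=C(C(F)(F)F)[C:2](C(=O)C(F)(F)F)=[S+:8][O-:5].FC(F)(F)[C:3]#[CH:7]`

The ring to watch has five atoms, C2, S8, O5, C3 and C7, and the reaction as drawn is `O=C(C(F)(F)F)[C:2](C(=O)C(F)(F)F)=[S+:8][O-:5].FC(F)(F)[C:3]#[CH:7]>>O=C(C(F)(F)F)[C:2]1(C(=O)C(F)(F)F)[S:8][O:5][C:3](C(F)(F)F)=[CH:7]1`. As drawn, from left to right, this step is a 1,3-dipolar cycloaddition of a sulfine (a thiocarbonyl oxide) to an alkyne. Reading the structures: C2 carries two carbonyl groups, each capped by a trifluoromethyl group, and is double-bonded to S8, which bears the formal plus charge, while O5 bears the formal minus charge. In the alkyne, C3 holds a trifluoromethyl group and C7 holds a hydrogen. C2-C7 forms and O5-C3 forms. C2-S8 drops to a single bond, and C7-C3, drawn triple on the left, stands double in the product.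

How high is this step? And which number deserves the name barrier, given one saddle point, several kinds of energy and more than one place to start counting?

The setting, unless another is named: electronic energy, ωB97M-V/def2-TZVP//B3LYP-D3(BJ)/def2-SVP, the gas phase, with a barrier measured from the separated molecules. Here the calculation puts the saddle point at a barrier of 22.7 kcal/mol at ωB97M-V/def2-TZVP//B3LYP-D3(BJ)/def2-SVP in the gas phase, in electronic energy, above the separated molecules. Now walk through the kinds of energy, starting from that bare electronic energy. With zero-point energy comes a barrier of 23.4 kcal/mol at ωB97M-V/def2-TZVP//B3LYP-D3(BJ)/def2-SVP in the gas phase, in electronic energy with zero-point energy, above the separated molecules. Enthalpy is next, with a barrier of 22.8 kcal/mol at ωB97M-V/def2-TZVP//B3LYP-D3(BJ)/def2-SVP in the gas phase, in enthalpy, above the separated molecules. Harmonic free energy comes out as a barrier of 37.1 kcal/mol at ωB97M-V/def2-TZVP//B3LYP-D3(BJ)/def2-SVP in the gas phase, in free energy (harmonic, 1 atm), above the separated molecules.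

The treatment of low modes after Grimme gives each vibration an entropy between that of a harmonic oscillator and that of a free rotor, closer to the rotor the softer the vibration, while zero-point energy and enthalpy stay harmonic. That treatment gives a barrier of 37.6 kcal/mol at ωB97M-V/def2-TZVP//B3LYP-D3(BJ)/def2-SVP in the gas phase, in free energy (low modes after Grimme, 1 atm), above the separated molecules. The other standard state gives a barrier of 35.2 kcal/mol at ωB97M-V/def2-TZVP//B3LYP-D3(BJ)/def2-SVP in the gas phase, in free energy (harmonic, 1 M), above the separated molecules. Its low-mode counterpart is a barrier of 35.7 kcal/mol at ωB97M-V/def2-TZVP//B3LYP-D3(BJ)/def2-SVP in the gas phase, in free energy (low modes after Grimme, 1 M), above the separated molecules.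

All of these start from the separated molecules. The two partners also form a complex, and that minimum is a second place to start. Counting from there, the calculation has a barrier of 27.6 kcal/mol at ωB97M-V/def2-TZVP//B3LYP-D3(BJ)/def2-SVP in the gas phase, in electronic energy, above the complex of the two partners. The harmonic free energy from that minimum is a barrier of 30.1 kcal/mol at ωB97M-V/def2-TZVP//B3LYP-D3(BJ)/def2-SVP in the gas phase, in free energy (harmonic, 1 atm), above the complex of the two partners. The low-mode value is a barrier of 29.0 kcal/mol at ωB97M-V/def2-TZVP//B3LYP-D3(BJ)/def2-SVP in the gas phase, in free energy (low modes after Grimme, 1 atm), above the complex of the two partners.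

How far apart do the two zeros lie? Counted from the complex of the two partners the barrier in electronic energy at B3LYP-D3(BJ)/def2-SVP in the gas phase is 8.1 kcal/mol higher than counted from the separated molecules. One caution: in a basis of this size each partner borrows the other's basis functions once the two are close, which lowers the complex and the transition state by a few kcal/mol against the separated molecules (basis-set superposition).

That leaves where the step leads. The step has a reaction energy of -52.9 kcal/mol at ωB97M-V/def2-TZVP//B3LYP-D3(BJ)/def2-SVP in the gas phase, in electronic energy, between the minima at the two ends of the path. The same path has a reaction energy of -60.1 kcal/mol at B3LYP-D3(BJ)/def2-SVP in the gas phase, in electronic energy, between the minima at the two ends of the path.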